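`O=CO[CH2:9][C:4](=[O:1])[NH2:5]`

A: Start with the ring of six atoms that the reacting atoms form at the saddle point: H5, N5, C4, O1, C9, H9, and back to H5. Every bond that changes lies on it.

B: Give me the structures.

A: The reactant is `O=CO[CH2:9][C:4](=[O:1])[NH2:5]`, a primary amide whose carbonyl carbon C4 is bonded to C9, and C9 carries the formate ester oxygen and H9. The products are `[H][H]` and `[H]/[N:5]=[C:4]1\[O:1][C@@H:9]1OC=O`.

B: So the amide nitrogen gives up a hydrogen and C9 gives up another.

A: Yes. N5-H5 breaks, C9-H9 breaks, and H5-H9 forms, which is the hydrogen molecule. The carbonyl oxygen then takes the free place on carbon: O1-C9 forms.

B: C4 and C9 were already joined, so a ring of three atoms closes in the product: C4, O1, C9. And the amide itself?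

A: C4-O1 drops to a single bond and N5-C4 rises to a double bond. What was drawn as an amide ends as an imine outside the new ring.

B: Four bonds made or broken and two changed in order, in the same step. How high is the saddle point, and how much does the answer move with the level of theory?

A: First the convention: the level is B3LYP-D3(BJ)/def2-SVP in the gas phase and the energies are given in electronic energy, unless something else is named; a barrier is counted from the minimum at the reactant end of the path. All other levels are single points on those optimised structures.

B: Then the barriers, functional after functional.

A: The calculation gives this climb four times over: on the geometries optimised at B3LYP-D3(BJ)/def2-SVP, the saddle point's and those of the minima on both sides, the barrier in electronic energy above the minimum at the reactant end of the path in the gas phase comes to 102.1 kcal/mol at B3LYP/def2-SVP, 108.8 kcal/mol at M06-2X/def2-TZVP, 106.5 kcal/mol at ωB97M-V/def2-TZVP and 101.5 kcal/mol at B3LYP-D3(BJ)/def2-SVP.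

B: And the energy of the products against the reactant?

A: At the geometry's own level the calculation gives a reaction energy of 73.7 kcal/mol in electronic energy between the minima at the two ends of the path at B3LYP-D3(BJ)/def2-SVP in the gas phase. With the dispersion term left out it gives a reaction energy of 72.3 kcal/mol in electronic energy between the minima at the two ends of the path at B3LYP/def2-SVP//B3LYP-D3(BJ)/def2-SVP in the gas phase. The next functional gives a reaction energy of 70.9 kcal/mol in electronic energy between the minima at the two ends of the path at M06-2X/def2-TZVP//B3LYP-D3(BJ)/def2-SVP in the gas phase, and the remaining one gives a reaction energy of 72.0 kcal/mol in electronic energy between the minima at the two ends of the path at ωB97M-V/def2-TZVP//B3LYP-D3(BJ)/def2-SVP in the gas phase.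

B: Now the shifts in the barrier against the geometry's own level, in the same order. What does the dispersion term do?

A: The calculation finds that at B3LYP-D3(BJ)/def2-SVP, in electronic energy, the D3(BJ) dispersion term moves the barrier, counted from the minimum at the reactant end of the path, by 0.6 kcal/mol, which counts as about the same.

B: And the two triple-zeta single points?

A: For the one, going from B3LYP-D3(BJ)/def2-SVP to M06-2X/def2-TZVP//B3LYP-D3(BJ)/def2-SVP, in electronic energy in the gas phase, raises the barrier, counted from the minimum at the reactant end of the path, by 7.3 kcal/mol. For the other, going from B3LYP-D3(BJ)/def2-SVP to ωB97M-V/def2-TZVP//B3LYP-D3(BJ)/def2-SVP, in electronic energy in the gas phase, raises the barrier, counted from the minimum at the reactant end of the path, by 5.0 kcal/mol.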